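`O=C(C(F)(F)F)[C:6]#[N+:5][S-:4].C/[N:9]=[CH:2]/CCC#N`

A carbonyl group bearing a trifluoromethyl group sits on C6 of the nitrile sulfide, and a two-carbon chain ending in a cyano group sits on C2 of the imine, whose N9 carries a methyl group: `O=C(C(F)(F)F)[C:6]#[N+:5][S-:4].C/[N:9]=[CH:2]/CCC#N>>C[N:9]1[S:4][N:5]=[C:6](C(=O)C(F)(F)F)[C@@H:2]1CCC#N`. As drawn, from left to right, this step is a 1,3-dipolar cycloaddition of a nitrile sulfide to an imine. This way round is one of two ways in which these two partners could add; calculation alone does not settle which way such partners take in an experiment. The left side holds two molecules, each without net charge. In the nitrile sulfide, a triple bond joins C6 to N5 and a single bond joins N5 to S4, with a formal positive charge on N5 and a formal negative charge on S4. S4 is the end atom of that molecule and bears nothing further. In the imine, a double bond joins N9 to C2, and C2 also carries one hydrogen. The right side holds one molecule, `C[N:9]1[S:4][N:5]=[C:6](C(=O)C(F)(F)F)[C@@H:2]1CCC#N`, with a five-membered ring of one sulfur, two nitrogen and two carbon atoms. Two bonds form: C6-C2 joins the two carbon termini, and S4-N9 joins the sulfur to the imine nitrogen. Of the bonds drawn on the left, none is gone outright. C6-N5, triple on the left, stands as a double bond on the right, and C2-N9 drops to a single bond. The product carries no formal charge on N5 or S4. In the product, C2 bears its hydrogen, the cyano-ended chain, N9 and C6, and it is drawn with one defined configuration. C6 bears the carbonyl carbon in the ring product, and N9 keeps its methyl group as its third substituent beside C2 and S4.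

All energies are electronic energies in the gas phase; by reaction energy is meant the difference between the separate, relaxed molecules of the two sides; the geometries come from B3LYP-D3(BJ)/def2-SVP and stay the same at both levels. At B3LYP-D3(BJ)/def2-SVP this step's reaction energy is -35.3 kcal/mol; at B3LYP-D3(BJ)/def2-TZVP it is -33.8 kcal/mol; that is a shift of +1.5 kcal/mol. In this class, with 69 steps counted, the shift has a median of +5.1 kcal/mol, eight of ten from +3.6 kcal/mol to +6.6 kcal/mol; this step is not among those counted; it lies under that span. For a further step of this class, the reaction energy at B3LYP-D3(BJ)/def2-TZVP is estimated as the one at B3LYP-D3(BJ)/def2-SVP plus 5.1 kcal/mol, with a margin of 1.5 kcal/mol (how far the span above reaches from its median); the margin is on the shift between the two levels alone, not on how accurate either level is. For this step the rule yields -35.3 kcal/mol plus 5.1 kcal/mol, that is -30.2 kcal/mol; the calculation at B3LYP-D3(BJ)/def2-TZVP has -33.8 kcal/mol, 3.6 kcal/mol away, outside the margin. This step's reaction energy is better taken from ωB97M-V/def2-TZVP, which on the same geometries gives -46.7 kcal/mol.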